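The pentafluorophenyl member: `C[C:9]#[C:8]C.Fc1c(F)c(F)c([S:2][OH:7])c(F)c1F>>C/[CH:9]=[C:8](\C)[S@:2](c1c(F)c(F)c(F)c(F)c1F)=[O:7]`. The 4-methoxyphenyl member: `C[C:9]#[C:8]C.COc1ccc([S:2][OH:7])cc1>>COc1ccc([S@@:2](/[C:8](C)=[CH:9]/C)=[O:7])cc1`. The two reactions drawn here belong to one class: read from left to right, each is a syn addition of a sulfenic acid to an alkyne over five centres, giving the vinyl sulfoxide.

Same in both: the alkyne, a chain of four carbons with the triple bond C9-C8 in the middle and a methyl group on each of C8 and C9. Same too is the reacting end of the sulfenic acid: S2 carries O7, and O7 carries H7. Two bonds form and one breaks, alike in both reactions: C9-H7 and C8-S2 form, O7-H7 breaks. C9-C8 is drawn triple in the alkyne and double in the product, and the sulfur-oxygen link is drawn single in the acid and double in the product.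

The one group that changes is the aryl ring on S2. In the pentafluorophenyl member every ring carbon except the one bonded to S2 bears a fluorine, five fluorine atoms in all. In the 4-methoxyphenyl member a methoxy group stands on the ring carbon opposite the one bonded to S2, and the other four ring positions bear hydrogen. Either way the ring sits directly on S2, an atom that gains a bond, and its own link to S2 stays intact.

The products are the two vinyl sulfoxides. S2 ends up bonded to the aryl ring, to O7 and to C8. C8 keeps its methyl group, and C9 keeps its methyl group and now holds the former H7.

All barriers here are electronic energies from one level, B3LYP-D3(BJ)/def2-SVP; a gap is called only where it is larger than 1.0 kcal/mol; one set of geometries, from the gas phase, serves both media; for either member a barrier is the height above the separated molecules. In the gas phase one finds a barrier of 12.9 kcal/mol for the pentafluorophenyl member and of 9.5 kcal/mol for the 4-methoxyphenyl member: the 4-methoxyphenyl member has the lower one, by 3.4 kcal/mol. The barriers in a conductor-like polarizable continuum model of toluene are 14.1 kcal/mol for the pentafluorophenyl member and 11.1 kcal/mol for the 4-methoxyphenyl member, a gap of 3.0 kcal/mol with the 4-methoxyphenyl member as the lower. The pentafluorophenyl member's barrier moves by +1.2 kcal/mol from the gas phase to the conductor-like model of toluene, the 4-methoxyphenyl member's by +1.6 kcal/mol; with its sign, as the 4-methoxyphenyl member's barrier less the pentafluorophenyl member's, the gap reads -3.4 kcal/mol and then -3.0 kcal/mol: a move of 0.4 kcal/mol. Over 212 counted pairs, made of 169 reactions of this class, the sizes of the moves have these medians: 1.7 kcal/mol for a barrier, 0.2 kcal/mol for a gap; for eight of ten gaps the move is 0.4 kcal/mol or less; where the gap is called in the gas phase, in 99 pairs, the order holds in the conductor-like model of toluene in 94, turns in none and is too close to call in 5; the count holds this pair too. When a further pair of the class is taken up, the gap in the gas phase carries over to the conductor-like model of toluene as it is, within 0.4 kcal/mol in eight cases of ten; a barrier by itself moves by 1.7 kcal/mol in the median, at least twice as far as a gap (0.2 kcal/mol); these numbers leave aside how near the continuum model comes to the truth. This pair's gap moves by 0.4 kcal/mol, within the 0.4 kcal/mol that eight of ten keep; the order of the two holds, with the 4-methoxyphenyl member the lower in the gas phase as in the conductor-like model of toluene.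

How often such an estimate holds was counted on some computed cases of the class; for further cases it may hold less often.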